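The azide `N#CC[N:2]=[N+:3]=[N-:5]` carries its one substituent on N2: a methylene group, which in turn bears a cyano group. N3 and N5 carry no substituent, and as drawn N3 has a formal plus charge and N5 a formal minus charge. The alkyne `Fc1ccc([C:1]#[CH:7])cc1` has a phenyl ring on C1, with fluorine para to the alkyne, and a single hydrogen on C7.

Which end of one partner joins which end of the other? The product of the reaction as drawn is `N#CC[n:2]1[n:3][n:5][cH:7][c:1]1-c1ccc(F)cc1`. In it N2 is bonded to C1, and N5 is bonded to C7. The two new bonds, N2-C1 and N5-C7, close a five-membered triazole ring, which runs N2, N3, N5, C7, C1 and back to N2. Every atom of both partners is found in this one product.

Where do the substituents end up? N2 keeps the methylene group with its cyano group, C1 keeps the fluorophenyl ring, and C7 keeps its hydrogen. N2 and C1 are bonded to each other, so the two substituents stand on neighbouring ring atoms. N3 and N5 remain bare ring nitrogens, and the product is drawn with no formal charges. The cyano group and the fluorine carry no label and appear unchanged.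

What becomes of the bonds already present? The azide chain is drawn with the double bonds N2-N3 and N3-N5, and the alkyne with the triple bond C1-C7. In the product all three are bonds of the triazole ring, and the atoms of each stay joined.

What does the saddle point join? At the transition state of this step the reacting atoms form a ring of five atoms: N2, N3, N5, C7 and C1. Both N2-C1 and N5-C7 form in the same step.

How high is this saddle point?

Energies are electronic, at B3LYP-D3(BJ)/def2-SVP; the barrier is counted from the complex of the two partners; each number in a solvent rests on single points at the gas-phase geometries and is set against the gas phase; 0.5 kcal/mol or less counts as about the same. For this saddle point the calculation gives a barrier of 19.3 kcal/mol in the gas phase.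

In the conductor-like model acetonitrile raises the barrier by 0.7 kcal/mol and toluene raises it by 0.4 kcal/mol: the second counts as about the same as in the gas phase. In SMD acetonitrile raises the barrier by 0.1 kcal/mol and toluene lowers it by 0.6 kcal/mol: the first counts as about the same as in the gas phase. The two continuum models part most for toluene: SMD gives a barrier 1.0 kcal/mol lower than the conductor-like model.

Charges are IAO charges. The labelled atoms are N2, N3 and N5 of the azide chain and C1 and C7 of the alkyne; at them N2-C1 and N5-C7 form, and N2-N3, N3-N5 and C1-C7 pass from the bonds drawn in the partners to bonds of the ring. Signs aside, the labelled atoms bear 0.25 e less charge at the transition state than at the reactant end of the path. In every 100 steps computed alike whose labelled atoms bear over 0.10 e less charge, signs aside, at the transition state, acetonitrile in the conductor-like model lowers the barrier in 31, raises it in 33 and leaves it about the same in 36: this step belongs to the 33 with the higher barrier; in SMD acetonitrile leaves this step's barrier about the same.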